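How does this ring lose its carbon monoxide, which bonds change, and what does the barrier come to?

In the reaction as drawn, `Cl[C:8]1=[C:9](c2ccccn2)[O:6][C:4](=[O:7])[C:1]1=[O:10]>>[O+:7]#[C-:4].Cl[C:8]([C:9](c1ccccn1)=[O:6])=[C:1]=[O:10]`, a chlorine atom sits on C8, and a pyridyl group, joined through the pyridine carbon next to the nitrogen, sits on C9. The step drawn here, read from left to right, is a loss of carbon monoxide from a furan-2,3-dione to an alpha-oxoketene.

The reactant `[O:7]=[C:4]1[O:6][C:9](c2ccccn2)=[C:8](Cl)[C:1]1=[O:10]` holds two rings: the pyridine ring and a five-membered ring of four carbons and one oxygen, which runs C1, C8, C9, O6, C4 and back to C1. C8 and C9 are the two ends of the one carbon-carbon double bond in the five-membered ring. C9 also carries the ring oxygen O6, and O6 links it to C4. C4 bears the carbonyl oxygen O7. Its other ring neighbour, C1, bears the carbonyl oxygen O10 and is bonded to C8. Two carbonyl carbons therefore stand side by side in the ring, and C4 is the one that has the ring oxygen on it.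

The step is drawn with one molecule on the left and two on the right. One product is `[C-:4]#[O+:7]`, which holds C4 and O7. Two bonds break to release it, and both are bonds to C4: O6-C4 breaks and C4-C1 breaks. C4-O7 rises to a triple bond, with a formal minus charge on C4 and a formal plus charge on O7.

The other product, `[O:10]=[C:1]=[C:8](Cl)[C:9](=[O:6])c1ccccn1`, is an open chain with a ketone at C9 and a ketene at C1. O6-C9 rises to a double bond, C8-C9 drops to a single bond, and C1-C8 rises to a double bond. C1 now bears double bonds to both C8 and O10, and C8 still bears the chlorine.

B3LYP-D3(BJ)/def2-SVP for energies, geometries and harmonic frequencies alike, an ideal gas at 298.15 K and 1 atm; in this class one molecule passes through the saddle point, and barriers count from the reactant at its lowest located minimum. From electronic to Gibbs free energy a barrier adds three changes: zero-point energy, thermal enthalpy, and entropy times minus the temperature. In electronic energy 34.8 kcal/mol, in free energy 30.4 kcal/mol: this reaction's correction comes to -4.4 kcal/mol. One molecule keeps its translation and nearly all its rotation: the entropy term alone comes to -2.2 kcal/mol. In the 313 reactions counted for this class the median correction is -4.0 kcal/mol, four in five from -4.5 kcal/mol to -3.2 kcal/mol; here it lies inside that range. What to try on a further reaction of the class: take off 4.0 kcal/mol, allow a margin of 0.8 kcal/mol; at least four cases in five stayed inside that. Here: 34.8 kcal/mol less 4.0 kcal/mol leaves 30.8 kcal/mol, against 30.4 kcal/mol computed: 0.4 kcal/mol apart, inside the margin.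

How often such an estimate holds was counted on some computed cases of the class; for further cases it may hold less often.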